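Start with the groups at the reacting atoms, as drawn in `O=[N+]([O-])[c:7]1nc[cH:1][n:8][n:6]1.C[Si](C)(C)C[C:9]#[CH:4]>>C[Si](C)(C)C[c:9]1[c:7]([N+](=O)[O-])nc[cH:1][cH:4]1.[N:8]#[N:6]`: on the triazine C7 carries the nitro group and C1 carries a hydrogen; on the alkyne C4 carries a hydrogen and C9 carries a methylene that leads on to a trimethylsilyl group. The step drawn here, read from left to right, is a Diels-Alder reaction of a triazine or pyridazine with an alkyne in which dinitrogen leaves in the same kinetic step. From the saddle point the path followed at this level leads down to the aromatic ring and dinitrogen and passes the bicyclic adduct's geometry without stopping at a minimum.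

The ring partner `O=[N+]([O-])[c:7]1nc[cH:1][n:8][n:6]1` is a six-membered ring of three nitrogens and three carbons. C7 has N6 and an unlabelled ring nitrogen as neighbours, and C1 has N8 and an unlabelled ring carbon with its hydrogen. N6 and N8 are bonded to each other, and the two unlabelled atoms are bonded to each other, which leaves two atoms between C7 and C1 along either way round. The other partner `[CH:4]#[C:9]C[Si](C)(C)C` is a terminal alkyne with C9 and C4 joined by the triple bond.

Two carbon-carbon bonds form, C7-C9 and C1-C4. Two ring bonds break, C7-N6 and N8-C1. That frees the N6-N8 pair as `[N:8]#[N:6]`, where N6-N8 is a triple bond, and C9-C4 gives up its triple bond to become a ring bond. The product `C[Si](C)(C)C[c:9]1[cH:4][cH:1]cn[c:7]1[N+](=O)[O-]` has a new six-membered ring with a single nitrogen, a pyridine. In it C7 bears the nitro group and stands between that nitrogen and C9, C9 bears the silyl-carrying methylene, and C1 and C4 each bear a hydrogen.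

On geometries from B3LYP-D3(BJ)/def2-SVP throughout: electronic energies in the gas phase, with barriers from the separated molecules. This step's barrier is 11.2 kcal/mol at B3LYP-D3(BJ)/def2-SVP and 19.8 kcal/mol at ωB97M-V/def2-TZVP: it moves by +8.6 kcal/mol. Of its class 296 steps are computed alike: for them that move has a median of +4.1 kcal/mol, and eight of ten lie between +3.0 kcal/mol and +6.4 kcal/mol: this step lies over the upper end of that span. The class's median added to the barrier at B3LYP-D3(BJ)/def2-SVP estimates the barrier at ωB97M-V/def2-TZVP for a next step computed alike, 2.3 kcal/mol being the allowance: the sum lay that near in eight of ten or more of the steps counted. Two distances for this step: 8.6 kcal/mol between its barriers at B3LYP-D3(BJ)/def2-SVP and at ωB97M-V/def2-TZVP as they stand, 4.5 kcal/mol once the median is added (15.3 kcal/mol): the latter is outside the allowance. This step is one of the 296 steps counted.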